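Does the diene `[CH:1]1=[CH:7]C[CH:8]=[CH:2]1` add to the alkene `[CH2:6]=[CH:3]C(=O)NC` through a lower barrier on the endo path or on the exo path?

Two bonds have to form, C7-C6 and C8-C3, and no bond is lost outright. Four other bonds change their order. In the diene, C7-C1 drops to a single bond, C2-C8 drops to a single bond, and C1-C2 rises to a double bond. In the alkene, C6-C3 drops to a single bond. The labels sit as follows: C7 and C8 are the two ends of the diene unit, with C1 and C2 between them, while C6 is the methylene end of the alkene and C3 is the carbon that carries the methylamide group. The whole step is written `C1[CH:7]=[CH:1][CH:2]=[CH:8]1.CNC(=O)[CH:3]=[CH2:6]>>CNC(=O)[C@@H:3]1[C@H:8]2C[C@H:7]([CH:1]=[CH:2]2)[CH2:6]1`. C7 is joined to C6 and C8 to C3, so a new ring of six atoms closes through C7, C1, C2, C8, C3 and C6. The methylene carbon of the diene stays where it was, as a one-carbon bridge between C7 and C8.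

Where, then, is the fork? The two paths share all these bonds and go by different names, endo and exo. The endo path ends in `CNC(=O)[C@@H:3]1[C@H:8]2C[C@H:7]([CH:1]=[CH:2]2)[CH2:6]1`, and the exo path ends in `CNC(=O)[C@@H:3]1[C@@H:8]2C[C@@H:7]([CH:1]=[CH:2]2)[CH2:6]1`. Read side by side, the two drawings join the same atoms in the same way: C3 has the same handedness in both, and C7 and C8 have the opposite handedness. In both transition states the amide carbonyl group is s-cis to the reacting double bond C6-C3, and in both the reacting atoms form a ring of six.

What stays open can be put plainly. How high is the barrier on each path? Which path has the lower one? Where along the path does each transition state stand? What do the two transition states look like side by side at the reacting carbons? How do the two reaction energies compare?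

Energies enter here, and what follows is electronic energy at ωB97M-V/def2-TZVP on geometries from B3LYP-D3(BJ)/def2-SVP in the gas phase wherever nothing else is named, with each barrier counted from the separated molecules. Each path runs from the two starting molecules to its own transition state, and the barrier in electronic energy above the separated molecules at ωB97M-V/def2-TZVP//B3LYP-D3(BJ)/def2-SVP in the gas phase on the exo path, 13.6 kcal/mol, and that on the endo path, 13.7 kcal/mol, are about the same. Stated as a gap, the barrier in electronic energy above the separated molecules at ωB97M-V/def2-TZVP//B3LYP-D3(BJ)/def2-SVP in the gas phase of the endo path and that of the exo path lie 0.1 kcal/mol apart, which counts as about the same. On the question put at the start, the exo path and the endo path lie too close to name a winner.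

Now the place of each transition state along its path: the transition state is early in both paths. What of the two new bonds, C7-C6 and C8-C3, and the four carbons at their ends? Bond orders are Wiberg bond orders in the IAO basis and charges are IAO charges, at B3LYP-D3(BJ)/def2-SVP. Set side by side at the saddle points, the two paths are about the same in the share of its change in bond order that C7-C6 has made, the share of its change in bond order that C8-C3 has made, the charge on C7, the charge on C8, the charge on C6 and the charge on C3, all at the transition state.

On the product side, the reaction energy in electronic energy between the separate, relaxed molecules of the two sides at ωB97M-V/def2-TZVP//B3LYP-D3(BJ)/def2-SVP in the gas phase on the exo path, -30.6 kcal/mol, and that on the endo path, -29.7 kcal/mol, are about the same. Seen in the energies of the optimised geometries themselves, the barrier in electronic energy above the separated molecules at B3LYP-D3(BJ)/def2-SVP in the gas phase on the exo path, 7.6 kcal/mol, and that on the endo path, 8.2 kcal/mol, are about the same.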